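The forecaster thought of a polarised alkyne meeting a dipole on seeing this drawing: `CC[C:9]#[N+:3][N-:4]C.CCO[C:2]#[CH:1]>>CCO[c:2]1[n:4](C)[n:3][c:9](CC)[cH:1]1`. As drawn, from left to right, this step is a 1,3-dipolar cycloaddition of a nitrile imine to an alkyne. Partner A is `CC[C:9]#[N+:3][N-:4]C`, which bears N3, N4 and C9, and partner B is `[CH:1]#[C:2]OCC`, which bears C1 and C2.

What can be read from the drawing alone? Partner A carries an ethyl group on C9 and a methyl group on N4. Partner B carries an ethoxy group on C2 and a hydrogen on C1. Two bonds form, C9-C1 and N4-C2. The drawn product is a ring of five atoms that keeps the ethyl, methyl and ethoxy groups.

What would the first thought rest on? The forecaster reasoned that the ethoxy oxygen should feed the triple bond and leave C1 rich in electrons. It judged C9 to be the electrophilic end of partner A. It reasoned that first contact should therefore join C1 to C9. The forecaster expected the ethoxy oxygen to ease positive charge at C2 during that contact. It expected N4-C2 to trail C9-C1, and it expected the N4-C2 distance to stay the longer of the two at the transition state.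

Where on the path should that point stand? The forecaster reasoned that forming the product ring should make the step strongly downhill. It concluded that the transition state should be early, with both distances still long.

And how high should the climb be? The forecaster thought the dipole reactive and the alkyne a good match for it. It reasoned that counting from the encounter complex should add to the height.

Each of these claims needs its own number, and the distances come first, since a gap means little until the finished bonds give a scale. The product ring supplies that scale, with a C9-C1 distance of 1.43 Å at the product end of the path and an N4-C2 distance of 1.36 Å. For the first gap, the computed geometry has a C9-C1 distance of 2.49 Å at the transition state. The forecast of 2.15 Å for C9-C1 came out 0.34 Å too short. Across the second gap stands an N4-C2 distance of 2.33 Å. The forecast of 2.45 Å for N4-C2 came out 0.12 Å too long, which counts as a hit. But the guess that the N4-C2 distance would stay the longer of the two does not hold: it is the shorter.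

Distances alone leave open how much bonding has taken place, and a sceptic wants that separately. Charges are IAO charges and bond orders are Wiberg bond orders in the IAO basis, at B3LYP-D3(BJ)/def2-SVP. The optimised structure carries a bond order of 0.18 for C9-C1 at the transition state and a bond order of 0.18 for N4-C2. As a share of the whole change, C9-C1 has covered 14% of the way to its product bond order, and N4-C2 has covered 15% of the way to its product bond order. The two forming bonds have made 14% of their change in bond order on average. The blind forecast that the transition state would be early holds: the transition state is early.

How do the two new bonds compare with each other? At the transition state, N4-C2 and C9-C1 are about equally far along, with a synchronicity of 0.97 at the transition state. Does the path pause anywhere on its way to the ring? The path runs in one stage.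

What of the bonds that lose order on the way? The old framework of the partners still shows a bond order of 1.45 for N3-N4 at the transition state, a bond order of 2.12 for C9-N3 and a bond order of 2.55 for C1-C2. Does charge pass between the partners at this point? Partner A has given up 0.09 e of charge at the transition state, and partner B has taken up 0.09 e of charge at the transition state.

What remains to be known is the price of all this, and that question needs a convention before any figure can mean something. Energies are given in electronic energy at ωB97M-V/def2-TZVP//B3LYP-D3(BJ)/def2-SVP in the gas phase and a barrier is counted from the complex of the two partners, unless something else is named. The overall balance of the step comes to a reaction energy of -116.8 kcal/mol at ωB97M-V/def2-TZVP//B3LYP-D3(BJ)/def2-SVP in the gas phase, in electronic energy, between the minima at the two ends of the path.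

That figure says nothing yet about the climb, so the next question is what it costs to bring the partners into shape. The electronic distortion energy of partner A at B3LYP-D3(BJ)/def2-SVP in the gas phase, 8.2 kcal/mol, is larger than that of partner B, 6.0 kcal/mol. Set against this cost stands an electronic interaction energy of -9.9 kcal/mol between the two distorted partners at the transition state at B3LYP-D3(BJ)/def2-SVP in the gas phase. One height to note comes as a barrier of 4.4 kcal/mol at B3LYP-D3(BJ)/def2-SVP in the gas phase, in electronic energy, above the separated molecules. The height to test is a barrier of 10.9 kcal/mol at ωB97M-V/def2-TZVP//B3LYP-D3(BJ)/def2-SVP in the gas phase, in electronic energy, above the complex of the two partners. The blind forecast of 13.0 kcal/mol for the barrier in electronic energy above the complex of the two partners at ωB97M-V/def2-TZVP//B3LYP-D3(BJ)/def2-SVP in the gas phase came out 2.1 kcal/mol too high.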